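`C[C:8]1(C)[CH:5]=[CH:2][C:3](c2cccc(F)c2)=[CH:9][S:1]1>>C[C:8](C)=[CH:5]/[CH:2]=[C:3](/c1cccc(F)c1)[CH:9]=[S:1]`

`CC[C:3]1=[CH:9][S:1][C:8](C)(C)[CH:5]=[CH:2]1>>CC/[C:3]([CH:9]=[S:1])=[CH:2]/[CH:5]=[C:8](C)C`

Taken from left to right as drawn, the one reaction is a six-electron ring opening of a 2H-thiopyran, in which the bond from sulfur to the saturated ring carbon breaks, to an open-chain thiocarbonyl compound with a cis middle double bond and so is the other.

The 3-fluorophenyl member and the ethyl member share, on the left-hand side, a six-membered ring of one sulfur atom and five carbon atoms. Read round the ring, these atoms are S1, C9, C3, C2, C5 and C8, and C8 closes the ring back to S1. C8 is the saturated ring carbon and bears two methyl groups, while the ring's double bonds are C3-C9 and C2-C5. On the right-hand side of each reaction stands an open chain, with S1 at one end as the sulfur of a thiocarbonyl group on C9 and the two methyl groups on C8 at the other end. In both members S1-C8 breaks. S1-C9, C8-C5 and C2-C3 each rise to a double bond, and C3-C9 and C5-C2 each drop to a single bond.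

The two members differ in one group, and it stands on C3 on both sides of the reaction. The 3-fluorophenyl member has there a phenyl ring joined through one of its carbons, with a fluorine atom meta to that junction. The ethyl member has an ethyl group joined through its methylene carbon. C3 is itself an atom whose bonds change, as it is the shared atom of C2-C3 and C3-C9. On the left-hand side it lies across the ring from C8.

The structures of reactants and products were optimised once, in the gas phase, and both media use them; the reaction energies compared are electronic ones, from the single level B3LYP-D3(BJ)/def2-SVP; a difference of 1.0 kcal/mol or less is too close to call; above that, the lower reaction energy is the more negative or less positive one; a reaction energy is, for both members, the difference between the reactant and the product, each at its lowest located minimum, left-hand side subtracted from right-hand side.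

In the gas phase the 3-fluorophenyl member shows a reaction energy of 13.6 kcal/mol, the ethyl member one of 10.5 kcal/mol; the two differ by 3.1 kcal/mol, with the ethyl member the lower.

For the reaction energy in a conductor-like polarizable continuum model of acetonitrile the calculation returns 11.0 kcal/mol for the 3-fluorophenyl member and 8.4 kcal/mol for the ethyl member; the ethyl member's reaction energy is the lower of the two, by 2.6 kcal/mol.

The difference, the ethyl member's reaction energy less the 3-fluorophenyl member's, is itself a reaction energy: that of a formal exchange, the ethyl member's reaction run forwards and the 3-fluorophenyl member's run backwards.

Putting the conductor-like model of acetonitrile in place of the gas phase shifts the 3-fluorophenyl member's reaction energy by -2.6 kcal/mol and the ethyl member's by -2.1 kcal/mol; that takes the difference from -3.1 kcal/mol to -2.6 kcal/mol: a change of 0.5 kcal/mol.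

The count for this class covers 222 pairs built from 205 reactions: one reaction energy shifts by 1.5 kcal/mol and a pair's difference by 0.6 kcal/mol (median sizes); in eight pairs out of ten the difference changes by 1.3 kcal/mol at most; a lower member can be named in the gas phase in 181 pairs: in the conductor-like model of acetonitrile the same member is lower in 173, the other in none, and the call is too close in 8; this pair is part of that count.

If the pair is a new one of this class, the difference in the gas phase is kept as the estimate in the conductor-like model of acetonitrile, with 1.3 kcal/mol either way covering eight cases out of ten; in 173 of the 181 ranked pairs the lower member stays the same; one reaction energy alone shifts by 1.5 kcal/mol in the median, at least double the 0.6 kcal/mol of a difference; whether the continuum model is right in itself, these counts do not say.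

In this pair the difference changes by 0.5 kcal/mol, within the rule's 1.3 kcal/mol; and the ethyl member keeps the lower reaction energy from the gas phase to the conductor-like model of acetonitrile.

How often such an estimate holds was counted on some computed cases of the class; for further cases it may hold less often.

The gas-phase reaction energies are better taken from ωB97M-V/def2-TZVP, which on the same geometries gives +19.8 kcal/mol for the 3-fluorophenyl member and +17.5 kcal/mol for the ethyl member.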